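Which bonds have to be made and broken, by their atom labels, in `O=[C:1](O)[O:6][CH:3]=[CH2:4]>>O=[C:1](O)[CH2:4][CH:3]=[O:6]`? This step is classed by the bonds that change in it: a carbon-carbon bond forms, a carbon-oxygen bond breaks, a carbon-oxygen single bond becomes a double bond and a carbon-carbon double bond becomes a single bond; the other members are steps that start from one molecule, taken from a public data set and computed anew, that share this pattern. The class takes in which changing bonds share an atom and leaves out all else in a structure; in size the members go up to 10 non-hydrogen atoms. C1-C4 forms and C1-O6 breaks, while C3-O6 rises to a double bond and C3-C4 drops to a single bond. The reactant is a half ester of carbonic acid, with a vinyl group on its ester oxygen. C1 is the carbonyl carbon of that half ester: it carries a doubly bonded oxygen, a hydroxyl group and O6. O6 bridges C1 and the vinyl group, and it holds C3 by a single bond. C3 bears one hydrogen and a double bond to C4, and C4 is a methylene end with two hydrogens. C1 and C4 are the two ends of the chain C1, O6, C3, C4, and at the saddle point these reacting atoms form a ring of four atoms. In the product, C1-C4 is the new bond, and C1 now heads a carboxylic acid group. C4 is a methylene link between that group and C3. C3 is now an aldehyde carbon, and O6, bonded to C3 alone, is its carbonyl oxygen. Both barriers count from the minimum at the reactant end of the path, at B3LYP-D3(BJ)/def2-SVP in the gas phase, with geometries and harmonic frequencies of that level; in this class one molecule passes through the saddle point. Zero-point energy is what a molecule's vibrations keep at absolute zero; a barrier takes in its change from starting point to saddle point. In electronic energy the barrier is 54.5 kcal/mol, with zero-point energy 52.2 kcal/mol: this step's correction comes to -2.3 kcal/mol. 79 of this class's steps give a median correction of -2.3 kcal/mol; their middle four fifths span -3.1 kcal/mol to -1.4 kcal/mol; the step told here lies inside that range. An estimate for a further step of the class: its electronic barrier with 2.3 kcal/mol taken off, give or take 0.9 kcal/mol; at least four counted steps in five bear that out. On this step the rule predicts 52.2 kcal/mol, the calculation finds 52.2 kcal/mol, 0.0 kcal/mol away, inside the margin.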